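`C[c:11]1[n:9][n:2][cH:3][n:4][n:5]1.C1CC1[CH:6]=[CH2:7]>>C[C@@:11]12[N:9]=[N:2][C@@H:3]([N:4]=[N:5]1)[CH2:7][C@H:6]2C1CC1`

`C[c:11]1[n:9][n:2][cH:3][n:4][n:5]1.CC(C)O[CH:6]=[CH2:7]>>CC(C)O[C@H:6]1[C@@:11]2(C)[N:9]=[N:2][C@H:3]([N:4]=[N:5]2)[CH2:7]1`

The pair shown is made of two reactions of a single class: each time, from left to right as drawn, a Diels-Alder reaction of an azine with an alkene or allene.

The single change between the two reactions is one group: the cyclopropyl member carries a cyclopropyl ring, bonded through one of its ring carbons, and the isopropoxy member an isopropoxy group, bonded through its oxygen atom. On the left-hand side of each reaction stand two molecules: the six-membered ring of C11, N9, N2, C3, N4 and N5, with a methyl group on C11, and an alkene whose C6-C7 double bond ends in a methylene carbon, C7. On the right-hand side stands one bicyclic molecule. Its two new bonds are C11-C6 and C3-C7, so C6 and C7 make up a two-carbon bridge between C11 and C3. C6-C7 drops to a single bond. C11-N5, C11-N9, N4-C3 and N2-C3 drop to single bonds, and N5-N4 and N9-N2 rise to double bonds. None of the bonds on the left-hand side is gone. The changed group sits on C6, directly on an atom whose bonds change: an alkene carbon on the left-hand side, and on the right-hand side a bridge carbon bonded to C11.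

Right-hand side less left-hand side, taken between the separate, relaxed molecules of the two sides: that is either member's reaction energy; the four numbers rest on the structures optimised at B3LYP-D3(BJ)/def2-SVP; what is compared throughout is the electronic reaction energy in the gas phase; which member has the lower, that is the more negative, reaction energy is said only for differences above 1.0 kcal/mol.

The reaction energies at B3LYP-D3(BJ)/def2-SVP are -22.2 kcal/mol (the cyclopropyl member) and -18.0 kcal/mol (the isopropoxy member); the two differ by 4.2 kcal/mol, with the cyclopropyl member the lower.

The cyclopropyl member's reaction energy at ωB97M-V/def2-TZVP amounts to -25.9 kcal/mol, the isopropoxy member's to -21.7 kcal/mol: the cyclopropyl member is lower in reaction energy by 4.2 kcal/mol.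

The difference, the isopropoxy member's reaction energy less the cyclopropyl member's, is itself a reaction energy: that of a formal exchange, the isopropoxy member's reaction run forwards and the cyclopropyl member's run backwards.

Between B3LYP-D3(BJ)/def2-SVP and ωB97M-V/def2-TZVP the shifts in reaction energy are -3.7 kcal/mol for the cyclopropyl member, -3.7 kcal/mol for the isopropoxy member; the difference is +4.2 kcal/mol both times: unchanged to the tenth.

The count for this class covers 319 pairs built from 277 reactions: by size, reaction energies shift by 3.7 kcal/mol in the median and differences change by 0.6 kcal/mol; eight in ten differences change by no more than 1.2 kcal/mol; a lower member is named at B3LYP-D3(BJ)/def2-SVP in 233 pairs; at ωB97M-V/def2-TZVP that member stays lower in 198, gives way in 1, and the call is too close in 34; the pairs counted for the class include this pair.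

In the case of one more pair from this class, carry the difference at B3LYP-D3(BJ)/def2-SVP over unchanged; eight times out of ten the difference at ωB97M-V/def2-TZVP lies within 1.2 kcal/mol of that; in 198 of the 233 ranked pairs the lower member stays the same; a difference changes by 0.6 kcal/mol in the median, a reaction energy on its own shifts by 3.7 kcal/mol: at least twice as much; the counts compare one setting with the other and give no verdict on either level.

The rule holds exactly here: the difference is the same to the tenth at both settings; the cyclopropyl member stays the lower member, at B3LYP-D3(BJ)/def2-SVP and at ωB97M-V/def2-TZVP.

How often such an estimate holds was counted on some computed cases of the class; for further cases it may hold less often.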